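In `CC[CH:1]=[N+:6]=[N-:2]` the carbon C1 carries an ethyl group and a hydrogen and is joined through N6 to the terminal nitrogen N2. In `C[C:4]1=[CH:7]C1` the ring double bond C4-C7 has a methyl group on C4 and a hydrogen on C7, and a methylene group closes the three-membered ring. On the way to `CC[C@H:1]1[N:6]=[N:2][C@H:7]2C[C@:4]21C` C1-C4 forms and N2-C7 forms, while C4-C7 and C1-N6 each drop to a single bond. The reacting atoms form a ring of five atoms at the transition state. In the product as drawn, the small carbon ring of the alkene is kept and shares an edge with the new ring.

The forecaster reasoned that turning the two unsaturated ring carbons into saturated ones should release a large amount of energy. It reasoned that two new single bonds would replace weaker multiple bonding, and that the fused skeleton with its quaternary C4 would take back only a small part. For the climb, the forecaster argued that the cyclic alkene should need little deformation to reach the saddle point. The forecaster thought that joining the two substituted carbons would cost something.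

For the energies, the level is ωB97M-V/def2-TZVP//B3LYP-D3(BJ)/def2-SVP in the gas phase and the energies are given in electronic energy, unless something else is named; a barrier is counted from the separated molecules. The saddle point of this addition lies at a barrier of 10.0 kcal/mol in electronic energy above the separated molecules at ωB97M-V/def2-TZVP//B3LYP-D3(BJ)/def2-SVP in the gas phase. On this height, the blind forecast of 10.0 kcal/mol for the barrier in electronic energy above the separated molecules at ωB97M-V/def2-TZVP//B3LYP-D3(BJ)/def2-SVP in the gas phase was exactly right, which counts as a hit. The product side is described by a reaction energy in electronic energy between the separate, relaxed molecules of the two sides at ωB97M-V/def2-TZVP//B3LYP-D3(BJ)/def2-SVP in the gas phase that comes to -64.3 kcal/mol. The blind forecast of -52.0 kcal/mol for the reaction energy in electronic energy between the separate, relaxed molecules of the two sides at ωB97M-V/def2-TZVP//B3LYP-D3(BJ)/def2-SVP in the gas phase was 12.3 kcal/mol too high.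

The same saddle point can be quoted in other kinds of energy. As the opening correction, going from electronic energy to electronic energy with zero-point energy at B3LYP-D3(BJ)/def2-SVP in the gas phase raises the barrier, counted from the separated molecules, by 1.3 kcal/mol. Next, going from electronic energy to enthalpy at B3LYP-D3(BJ)/def2-SVP in the gas phase moves the barrier, counted from the separated molecules, by 0.6 kcal/mol, which counts as about the same. The free energy of activation is the difference in free energy between the saddle point and its reference state, with thermal and entropic terms included at a stated temperature and standard state. The harmonic treatment leads to a barrier of 24.3 kcal/mol in free energy (harmonic, 1 atm) above the separated molecules at ωB97M-V/def2-TZVP//B3LYP-D3(BJ)/def2-SVP in the gas phase. With the low modes handled differently, the calculation finds a barrier of 24.3 kcal/mol in free energy (low modes after Grimme, 1 atm) above the separated molecules at ωB97M-V/def2-TZVP//B3LYP-D3(BJ)/def2-SVP in the gas phase. Changing the standard state yields a barrier of 22.4 kcal/mol in free energy (harmonic, 1 M) above the separated molecules at ωB97M-V/def2-TZVP//B3LYP-D3(BJ)/def2-SVP in the gas phase.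

The level of theory remains to be varied on fixed geometries: with the saddle point and the minima on both sides kept as optimised at B3LYP-D3(BJ)/def2-SVP, the barrier in electronic energy above the separated molecules in the gas phase comes to 6.7 kcal/mol at B3LYP-D3(BJ)/def2-SVP, 8.2 kcal/mol at M06-2X/6-31G(d), 6.3 kcal/mol at PBE0-D3(BJ)/def2-SVP and 10.0 kcal/mol at ωB97M-V/def2-TZVP. Against the geometry's own level, set against B3LYP-D3(BJ)/def2-SVP, M06-2X/6-31G(d)//B3LYP-D3(BJ)/def2-SVP raises the barrier, counted from the separated molecules, by 1.4 kcal/mol, both in electronic energy in the gas phase. Likewise, set against B3LYP-D3(BJ)/def2-SVP, PBE0-D3(BJ)/def2-SVP//B3LYP-D3(BJ)/def2-SVP moves the barrier, counted from the separated molecules, by 0.4 kcal/mol, which counts as about the same, both in electronic energy in the gas phase.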